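`C[C:2]#[N+:6][CH2-:3].C[C:9](C(=O)C(F)(F)F)=[CH2:7]>>C[C:2]1=[N:6][CH2:3][CH2:7][C@:9]1(C)C(=O)C(F)(F)F`

`C[C:2]#[N+:6][CH2-:3].C[C:9](CC#N)=[CH2:7]>>C[C:2]1=[N:6][CH2:3][CH2:7][C@@:9]1(C)CC#N`

The pair shown is made of two reactions of a single class: each time, from left to right as drawn, a 1,3-dipolar cycloaddition of a nitrile ylide to an alkene.

One group is all that changes between the two drawings: a trifluoroacetyl group in the trifluoroacetyl member, a cyanomethyl group in the cyanomethyl member. The left-hand side of each reaction holds two separate molecules. One is the same in both: the nitrile ylide, with a methyl group on C2, a triple bond from C2 to N6, a positive charge on N6 and a negative charge on the methylene end C3. The other is an alkene, with C7 as its terminal methylene and C9 as its inner carbon, which carries a methyl group and the changed group. The right-hand side of each reaction is one molecule, a five-membered ring running C2, N6, C3, C7, C9 and back to C2. Two bonds are new on that side: C2-C9 forms and C3-C7 forms. C9-C7 drops to a single bond. The triple bond from C2 to N6 stands as a double bond in the ring, and the charges on N6 and C3 are gone. The changed group is bonded directly to C9, an atom whose bonds change: on the left to a carbon of the double bond, on the right to a ring carbon.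

Neither kind of energy has structures of its own: structures and harmonic frequencies are those of B3LYP-D3(BJ)/def2-SVP; for both members the reaction energy is taken between the separate, relaxed molecules of the two sides, right-hand side less left-hand side; what is compared throughout is the reaction energy at B3LYP-D3(BJ)/def2-SVP in the gas phase; lower means more negative or less positive, and a lower member is named only where the two differ by more than 1.0 kcal/mol; a molecule's zero-point-corrected energy takes in, beside the electronic energy, the energy that its harmonic vibrations keep at absolute zero.

In electronic energy the reaction energy of the trifluoroacetyl member is -68.4 kcal/mol and that of the cyanomethyl member -70.4 kcal/mol: the cyanomethyl member is lower in reaction energy by 2.0 kcal/mol.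

In the zero-point-corrected energy the trifluoroacetyl member shows a reaction energy of -62.7 kcal/mol, the cyanomethyl member one of -64.4 kcal/mol; the cyanomethyl member's reaction energy is the lower of the two, by 1.7 kcal/mol.

The difference, the cyanomethyl member's reaction energy less the trifluoroacetyl member's, is what a formal exchange would cost or give: the cyanomethyl member's reaction forwards together with the trifluoroacetyl member's backwards.

The trifluoroacetyl member's reaction energy shifts by +5.7 kcal/mol between electronic energy and the zero-point-corrected energy; the cyanomethyl member's shifts by +6.0 kcal/mol; with its sign, the difference is -2.0 kcal/mol before and -1.7 kcal/mol after the change, 0.3 kcal/mol apart.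

For this class the count runs over 328 pairs, which draw on 315 reactions: one reaction energy shifts by 6.1 kcal/mol and a pair's difference by 0.2 kcal/mol (median sizes); in eight pairs out of ten the difference changes by 0.4 kcal/mol at most; a lower member can be named in electronic energy in 225 pairs: in the zero-point-corrected energy the same member is lower in 219, the other in none, and the call is too close in 6; the pairs counted for the class include this pair.

If a pair is a new one of this class, take the difference in the zero-point-corrected energy to be its value in electronic energy: within 0.4 kcal/mol of that value eight times out of ten; in 219 of the 225 ranked pairs the lower member stays the same; a difference changes by 0.2 kcal/mol in the median, a reaction energy on its own shifts by 6.1 kcal/mol: at least twice as much; whether the harmonic treatment is right in itself, these counts do not say.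

Held against that rule, this pair's difference changes by 0.3 kcal/mol, within the rule's 0.4 kcal/mol; the ranking is the same both times: the cyanomethyl member lies lower in electronic energy and in the zero-point-corrected energy.

How often such an estimate holds was counted on some computed cases of the class; for further cases it may hold less often.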